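The reactant `C[C:5](C)(C)[O:1][NH:4]O` carries a tert-butyl group on oxygen: C5 is a quaternary carbon bonded to three methyl groups and to O1. O1 is bonded in turn to N4, and N4 bears one hydrogen and a hydroxyl group. In the product `C[C:5](C)(C)[N@@H+:4](O)[O-:1]` the same carbon, with its three methyl groups, is bonded to N4. N4 now has four substituents and a formal positive charge, and O1 has a single neighbour, N4, and a formal negative charge. The bond between O1 and N4 is drawn on both sides. Two bonds differ between the two drawings: C5-O1 breaks, and C5-N4 forms. C5, O1 and N4 are the only reacting atoms, so at the saddle point they make up a ring of three atoms, with the tert-butyl carbon bridging the two heteroatoms.

What would one expect of such a ring from the structures alone? The forecaster reasoned that a tertiary carbon with three methyl groups could flatten toward a cation-like centre. It reasoned that such a centre would be bound only weakly to both heteroatoms at once, so both partial bonds should be long. The carbon-oxygen contact was expected to be the shorter of the two, and the carbon-nitrogen contact was expected to be somewhat longer. The forecaster pictured a transition state that should lean toward an ion-pair-like arrangement, so that the breaking bond would have shifted further in bond order than the forming one. For the energy, the forecaster argued that the methyl groups would support the positive character at carbon and should keep the barrier from being prohibitive. It reasoned that the tight ring, the loss of the carbon-oxygen bond and the build-up of charge on nitrogen would keep the barrier high all the same.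

The geometry comes next. The calculation places the bridging carbon at 2.10 Å for C5-N4 and 2.17 Å for C5-O1 at the transition state. On the forming bond: the forecast of 2.15 Å for C5-N4 is 0.05 Å longer than the calculated value and counts as a hit. On the breaking bond: the forecast of 2.05 Å for C5-O1 is 0.12 Å shorter than the calculated value and counts as a hit. The guess that the carbon-oxygen contact would be the shorter of the two does not hold, however: it is the longer.

Lengths alone do not say how much bonding is left in each contact, and for that a definition is needed: bond orders are Wiberg bond orders in the IAO basis and charges are IAO charges, at B3LYP-D3(BJ)/def2-SVP on the data set's geometries. The calculation gives a bond order of 0.29 for C5-N4 at the transition state and a bond order of 0.24 for C5-O1. On how far each has come: C5-N4 has made 34% of its change in bond order, and C5-O1 has made 80% of its change in bond order. On the two changing bonds: the blind forecast that C5-O1 would be further along than C5-N4 at the transition state holds: at the transition state, C5-O1 is further along than C5-N4. For the pair as a whole, the two forming and breaking bonds have made 57% of their change in bond order on average at the transition state, and this is a central transition state.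

How is charge spread over the three ring atoms? The calculation finds C5 with a charge of 0.32 e at the transition state, O1 with a charge of -0.62 e and N4 with a charge of 0.01 e.

How high does this saddle point lie? For the energies, the level is B3LYP-D3/TZVP in the gas phase and the energies are given in electronic energy, unless something else is named; a barrier is counted from the reactant as the data set optimised it on its own. The RGD1 data set reports no path followed from this saddle point at a DFT level; it assigned the saddle point to this reaction with a trained classifier; the energies, at B3LYP-D3/TZVP, are the set's own, and the bond orders and charges are ours, at B3LYP-D3(BJ)/def2-SVP on the set's geometries. The calculation gives a barrier in electronic energy at B3LYP-D3/TZVP in the gas phase (above the reactant as the data set optimised it on its own) that comes to 68.0 kcal/mol. On the height of the barrier: the blind forecast of 45.0 kcal/mol for the barrier in electronic energy at B3LYP-D3/TZVP in the gas phase (above the reactant as the data set optimised it on its own) lies 23.0 kcal/mol under the calculated value. For the comparison of the two sides the calculation gives a reaction energy of 4.0 kcal/mol in electronic energy at B3LYP-D3/TZVP in the gas phase (between the molecules of the two sides, each as the data set optimised it on its own). For the way back, from the nitrogen-bound product to the oxygen-bound reactant, the calculation gives a reverse barrier of 64.0 kcal/mol in electronic energy at B3LYP-D3/TZVP in the gas phase (above the product as the data set optimised it on its own).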